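Study notes on one step, starting from the groups drawn at the reacting atoms: `C[C:5](C)([C:9]#[CH:4])[O:7][S@@:1](=O)c1ccc(Br)cc1>>C[C:5](C)=[C:9]=[CH:4][S:1](=O)(c1ccc(Br)cc1)=[O:7]`.

The step drawn here, read from left to right, is a [2,3] rearrangement of a propargyl sulfinate to an allenyl sulfone.

On the left, C5 carries two methyl groups, the alkyne carbon C9 and the oxygen O7, which makes four neighbours and no hydrogen. C9 is joined to C4 by a triple bond, and C4 is the alkyne end, with one hydrogen on it. O7 bridges C5 and the sulfur S1. Besides O7, S1 holds another oxygen, drawn double, and a benzene ring with bromine para to the sulfur, and S1 is drawn with a defined stereo descriptor.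

The right side is an allene carrying a sulfonyl group. C5, C9 and C4 make a chain of two adjacent double bonds. C5 sits at one end with its two methyl groups, and C4 sits at the other with its hydrogen and S1. S1 there has two oxygens drawn double, one of them O7, plus the bromoaryl ring and C4, and it carries no stereo descriptor.

New on the product side is C4-S1, a single bond between carbon and sulfur. Gone is C5-O7. C9-C5 rises to a double bond, and O7-S1 rises to a double bond as well, with O7 bonded to S1 alone on the right. C4-C9 is drawn triple on the left and double on the right. Counting neighbours, S1 has three on the left and four on the right, C5 has four and then three, and C4 has two and then three.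

Each reaction energy is taken between the reactant and the product, each at its lowest located minimum; the comparison is of electronic energies in the gas phase; both levels are run on one set of geometries, from B3LYP-D3(BJ)/def2-SVP.

From B3LYP-D3(BJ)/def2-SVP to ωB97M-V/def2-TZVP this step's reaction energy goes from -2.2 kcal/mol to -13.6 kcal/mol: the reaction energy shifts by -11.4 kcal/mol.

Within the class, over 85 counted steps, the same change of level shifts the reaction energy by -12.5 kcal/mol in the median, by -13.7 kcal/mol to -11.4 kcal/mol in eight of ten; this step, one of those counted, lies at the upper end of that span.

As to a further step of the class, the reaction energy at ωB97M-V/def2-TZVP is estimated as the one at B3LYP-D3(BJ)/def2-SVP less 12.5 kcal/mol, usually to within 1.2 kcal/mol, as far as that span reaches from the median; the margin is on the shift between the two levels alone, not on how accurate either level is.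

This step by the rule: -2.2 kcal/mol less 12.5 kcal/mol comes to -14.7 kcal/mol; at ωB97M-V/def2-TZVP the calculation gives -13.6 kcal/mol; the difference, 1.1 kcal/mol, is inside the margin; the rule aside, 11.4 kcal/mol separates the value at B3LYP-D3(BJ)/def2-SVP from the value at ωB97M-V/def2-TZVP.

How often such an estimate holds was counted on some computed cases of the class; for further cases it may hold less often.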